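The case under discussion is drawn as `O=C(c1ccncc1)NNC(=O)C(=O)Nc1c([c:4]c(cc1)Cl)OC[CH:6]=[CH2:1]>>c1c(C(NNC(=O)C(Nc2c3OC[CH:6][CH2:1][c:4]3c(Cl)cc2)=O)=O)ccnc1`. C4 is the ring carbon that carries the unpaired electron; one of its ring neighbours bears the chlorine, and the other bears the oxygen of the allyl ether. The next ring carbon beyond that oxygen-bearing carbon holds the amide nitrogen of the side chain, which runs on to the pyridine ring. From the ether oxygen, a methylene group links to C6, and C6 is double-bonded to the terminal methylene carbon C1. In kind, the step is an attack of an aryl radical on an allyl group that closes a six-membered ring. As drawn, C1-C4 forms and C1-C6 becomes single, and no bond breaks. In the product, the unpaired electron sits on C6, which is now a member of the new ring.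

The structures alone leave the geometry of the saddle point open. How far apart are C1 and C4 at the transition state, and how long is the carbon-carbon bond of the allyl group there? The transition state shows C1-C4 at 2.34 Å in the transition structure, beside a C1-C6 separation of 1.34 Å at the saddle. The double bond of the allyl group appears as C1-C6 at 1.32 Å at the start of the path. The two bonds at C1 in the new ring appear as C1-C6 at 1.48 Å at the end of the path and C1-C4 at 1.51 Å at the product end of the path.

How high does the barrier lie, and where does the step finish? For the energies, barriers start from the minimum on the reactant side, in gas-phase electronic energy. OrbMol v2 (a neural network potential) gave both geometries and energies. The calculation yields a barrier of 4.4 kcal/mol. For the step as a whole, it gives a reaction energy of -41.4 kcal/mol, from the first minimum to the last. A single initial conformer underlies the barrier. The potential imitates ωB97M-V/def2-TZVPD.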